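Question: in the step `CCOC(=O)[C:5]#[N+:3][O-:1].C[C:9](C)=[CH2:7]>>CCOC(=O)[C:5]1=[N:3][O:1][C:9](C)(C)[CH2:7]1`, which bonds are new on the product side, which are gone, and what sits at the reacting atoms?

Answer: on C5 of `CCOC(=O)[C:5]#[N+:3][O-:1]` sits an ethyl ester group, bound through its carbonyl carbon; on C9 of `C[C:9](C)=[CH2:7]` sit two methyl groups, and C7 is a methylene end. As drawn, from left to right, this step is a 1,3-dipolar cycloaddition of a nitrile oxide to an alkene. The nitrile oxide is a chain of C5, N3 and O1, with a triple bond C5-N3, a positive formal charge on N3 and a negative formal charge on O1. The alkene has its double bond at C7-C9. On the right stands `CCOC(=O)[C:5]1=[N:3][O:1][C:9](C)(C)[CH2:7]1`, one neutral molecule with a five-membered ring of O1, N3, C5, C7 and C9. Two bonds form: C5-C7 joins the nitrile carbon to the methylene end, and O1-C9 joins the oxygen to the carbon with the two methyl groups. The C7-C9 double bond drops to a single bond, and C5-N3 is a double bond on the product side. No bond is gone outright. The formal charges on N3 and O1 are absent from the product.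

The geometries come from B3LYP-D3(BJ)/def2-SVP and stay the same at both levels; a reaction energy is the difference between the separate, relaxed molecules of the two sides; the energies are electronic, in the gas phase. At B3LYP-D3(BJ)/def2-SVP this step's reaction energy is -49.0 kcal/mol; at B3LYP-D3(BJ)/def2-TZVP it is -44.7 kcal/mol: the reaction energy shifts by +4.3 kcal/mol. Over 1,539 counted steps of this class, the same change of level shifts the reaction energy by +4.4 kcal/mol in the median, by +3.3 kcal/mol to +5.6 kcal/mol in eight of ten; among those counted, this step lies inside that span. On a further step of the class, the class's rule gives that step's reaction energy at B3LYP-D3(BJ)/def2-TZVP as the one at B3LYP-D3(BJ)/def2-SVP plus 4.4 kcal/mol, allowing 1.2 kcal/mol, that span's farthest reach from its median; the margin tells how well the one level can stand in for the other in this class, not how accurate either is. For this step the rule yields -49.0 kcal/mol plus 4.4 kcal/mol, that is -44.6 kcal/mol; the value computed at B3LYP-D3(BJ)/def2-TZVP is -44.7 kcal/mol; the two values lie 0.1 kcal/mol apart, inside the margin. With the geometries unchanged, a better level, ωB97M-V/def2-TZVP, gives this step a reaction energy of -56.3 kcal/mol.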